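Look at `[N:9]#[C:6][O:5][CH2:3]/[CH:2]=[CH:1]/c1ccccc1` the way the forecaster did. The forecaster thought at once of a shift around a ring, with all the changing bonds belonging to one cyclic array. You can read the array off the drawing yourself: C1, C2, C3, O5, C6 and N9 are the six reacting atoms. O5-C3 breaks. N9-C1 forms. The phenyl group sits on C1, and the outcome is `C=C[C@@H](N=C=O)c1ccccc1`.

How high should the climb be? The forecaster reasoned that the nitrogen end of the cyanate group would be nucleophilic and that the bond from oxygen to an allylic carbon would be weak. It reasoned that the isocyanate should lie below the cyanate in energy. Against that, the forecaster argued that the phenyl group would give up its conjugation with the double bond, which it expected to add something to the barrier. The forecaster concluded that these effects would leave a barrier of middling height.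

What about the two bond lengths? The forecaster pictured a somewhat dissociative saddle point, where any positive or radical character at the benzylic carbon would be stabilised by the phenyl group. It reasoned that this stabilisation would delay the bond to nitrogen, so it expected the forming bond to be the longer of the two. The forecaster judged that both bonds would be roughly midway in their change, and it therefore guessed a central transition state.

Now to the calculation, geometry before anything else. At the saddle point the reacting atoms form a ring of six. Where does the breaking bond start? The optimised cyanate has an O5-C3 distance of 1.48 Å at the reactant end of the path, and at the top of the path you find an O5-C3 distance of 2.10 Å at the transition state. On this stretch, the forecast of 2.00 Å for O5-C3 came out 0.10 Å too short, which counts as a hit. Turn to the other side of the ring, where nitrogen meets the benzylic carbon. The computed structure shows an N9-C1 distance of 2.52 Å, and the finished bond comes to an N9-C1 distance of 1.45 Å at the product end of the path. The blind forecast of 2.25 Å for N9-C1 at the transition state came out 0.27 Å too short.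

You now need the height, and a height needs a convention. For everything in kcal/mol, energies are given in electronic energy at PBE0-D3(BJ)/def2-TZVP//B3LYP-D3(BJ)/def2-SVP in the gas phase, unless something else is named, and a barrier is counted from the minimum at the reactant end of the path. From the cyanate to the saddle point the calculation gives a 14.5 kcal/mol barrier in electronic energy above the minimum at the reactant end of the path at PBE0-D3(BJ)/def2-TZVP//B3LYP-D3(BJ)/def2-SVP in the gas phase. For the height, then: the blind forecast of 22.0 kcal/mol for the barrier in electronic energy above the minimum at the reactant end of the path at PBE0-D3(BJ)/def2-TZVP//B3LYP-D3(BJ)/def2-SVP in the gas phase came out 7.5 kcal/mol too high. Beyond the saddle point you arrive at a reaction energy in electronic energy between the minima at the two ends of the path at PBE0-D3(BJ)/def2-TZVP//B3LYP-D3(BJ)/def2-SVP in the gas phase that comes to -25.1 kcal/mol.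

One question is left for you: how far along is each bond at the top? A word on the measure: the charges are IAO charges and the bond orders are of Wiberg's kind, in the IAO basis, at B3LYP-D3(BJ)/def2-SVP. For the bond that breaks, O5-C3 has made 65% of its change in bond order at the transition state, and for the bond that forms, N9-C1 has made 15% of its change in bond order. The forecaster guessed that both bonds would be roughly midway, but N9-C1 is less far along than that. If you ask for both at once, the two forming and breaking bonds have made 40% of their change in bond order on average. As to where that places the top of the path, the blind forecast that the transition state would be central holds: the saddle point is central.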